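The ring where the bonds change has six atoms, and at the saddle point they lie roughly as in the boat form of cyclohexane. The reaction as drawn: `CO[B:7](OC)[CH2:3]/[CH:1]=[CH:5]/C.[CH2:2]=[O:9]>>CO[B:7](OC)[O:9][CH2:2][C@@H:5](C)[CH:1]=[CH2:3]`. Two molecules go in. One is a boron compound: B7 carries two methoxy groups and a carbon chain. In that chain the methylene C3 sits on boron and is joined to C1, C1 is double-bonded to C5, and C5 has a methyl group and one hydrogen. The other molecule is formaldehyde, with the carbon C2 double-bonded to O9 and two hydrogens on C2. Now the changes. O9 binds to boron: B7-O9 forms. C5-C2 forms, joining the methyl-bearing carbon of the chain to the formaldehyde carbon, and O9-C2 drops to a single bond. C3-B7 breaks, taking the chain off boron at its methylene end. C5-C1 drops to a single bond, and C1-C3 rises to a double bond. One molecule comes out: B7 now bears three oxygens, O9 being the new one, C5 bears the methyl group, C1 and C2, and C3 is a terminal methylene.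

37 reactions that we have computed ourselves make up a card (a summary in numbers, counted over reactions of one class) of this reaction's class: each is, as drawn, an allylboration of an aldehyde; these reactions all pair 2-allyl-1,3,2-dioxaborolane with an aliphatic aldehyde, or a dimethyl allylic boronate with an aliphatic aldehyde or oxazole-2-carbaldehyde; where a reaction has more than one path, the card counts the one that passes through a boat-shaped saddle point. The level is ωB97M-V/def2-TZVP//B3LYP-D3(BJ)/def2-SVP in the gas phase, the energies are electronic, and a barrier counts from the separated molecules. Half of the card's barriers lie under 11.7 kcal/mol, half over it; the middle eight tenths reach from 9.1 kcal/mol to 14.3 kcal/mol. On its own members, one left out at a time, the card's estimate errs by 1.8 kcal/mol on the mean and stays within two kcal/mol for 62% of them. For this reaction, left out of the count, the card says 11.7 kcal/mol. The calculation on this reaction itself puts the barrier at 9.1 kcal/mol. This reaction's barrier falls at the lower edge of the span of eight of ten of the card's barriers, within 0.1 kcal/mol of that end. The estimate is 2.6 kcal/mol too high; this miss is larger than the card's mean error, 1.8 kcal/mol. At the saddle point, the card has C5-C2 between 2.22 Å and 2.38 Å in eight of ten reactions and estimates 2.28 Å; calculated: 2.27 Å; the card has B7-O9 between 1.52 Å and 1.62 Å in eight of ten reactions and estimates 1.56 Å; calculated: 1.58 Å; the card has C3-B7 between 1.72 Å and 1.81 Å in eight of ten reactions and estimates 1.77 Å; calculated: 1.74 Å.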